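The structures as drawn, `[CH2:8]=[N+:4]=[N-:9].CN(C)C(=O)[C:3]1=[CH:7]CCC1>>CN(C)C(=O)[C@:3]12CCC[C@H:7]1[CH2:8][N:4]=[N:9]2`, put a dimethylamide group on C3, one carbon of the ring double bond C7-C3, and a hydrogen on C7. The other partner is a linear chain of three atoms: the methylene carbon C8, then N4 with a formal positive charge, then N9 with a formal negative charge. C3 carries no hydrogen, and its amide carbon stays attached throughout. Two bonds form, C8-C7 and N9-C3. C8-N4 drops to a single bond, and C7-C3 drops to a single bond. The formal charges are gone from the product, where C3, C7, C8, N4 and N9 make up a new ring of five atoms, fused to the carbocycle of five atoms along C7-C3.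

The step drawn here, read from left to right, is a 1,3-dipolar cycloaddition of a diazo compound to an alkene.

The saddle point and the minima on both sides were optimised at B3LYP-D3(BJ)/def2-SVP, and each other level in this discussion is a single point on those geometries. At the saddle point the reacting atoms form a ring of five atoms, and the arrangement of the carbonyl group on C3 is s-cis. How far does the barrier of this one saddle point differ from level to level, and in which direction? What reaction energy does each level assign to the step?

Throughout this discussion, energies are given in electronic energy at B3LYP-D3(BJ)/def2-SVP in the gas phase and a barrier is counted from the separated molecules, unless something else is named.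

The shifts come ahead of the barriers, one functional after another and then one basis set after another. For the first single point, set against B3LYP-D3(BJ)/def2-SVP, M06-2X/6-311+G(d,p)//B3LYP-D3(BJ)/def2-SVP raises the barrier, counted from the separated molecules, by 2.3 kcal/mol; both barriers are in electronic energy in the gas phase. Next comes a second functional, on the basis set of the optimisation: set against B3LYP-D3(BJ)/def2-SVP, PBE0-D3(BJ)/def2-SVP//B3LYP-D3(BJ)/def2-SVP moves the barrier, counted from the separated molecules, by 0.5 kcal/mol: the two values count as about the same; both barriers are in electronic energy in the gas phase. With that functional kept and the basis set changed, set against B3LYP-D3(BJ)/def2-SVP, PBE0-D3(BJ)/def2-TZVP//B3LYP-D3(BJ)/def2-SVP raises the barrier, counted from the separated molecules, by 1.7 kcal/mol; both barriers are in electronic energy in the gas phase.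

As for the barriers themselves, one set of structures, the saddle point and the minima on both sides as optimised at B3LYP-D3(BJ)/def2-SVP, gives a barrier in electronic energy above the separated molecules in the gas phase of 10.1 kcal/mol at B3LYP-D3(BJ)/def2-SVP, 12.4 kcal/mol at M06-2X/6-311+G(d,p), 9.6 kcal/mol at PBE0-D3(BJ)/def2-SVP and 11.8 kcal/mol at PBE0-D3(BJ)/def2-TZVP.

The energy of the whole step remains to be read, from the separated reactants to the product. The calculation assigns the step a reaction energy of -36.3 kcal/mol in electronic energy between the separate, relaxed molecules of the two sides at B3LYP-D3(BJ)/def2-SVP in the gas phase. The first single point yields a reaction energy of -40.6 kcal/mol in electronic energy between the separate, relaxed molecules of the two sides at M06-2X/6-311+G(d,p)//B3LYP-D3(BJ)/def2-SVP in the gas phase. The second functional comes out with a reaction energy of -44.3 kcal/mol in electronic energy between the separate, relaxed molecules of the two sides at PBE0-D3(BJ)/def2-SVP//B3LYP-D3(BJ)/def2-SVP in the gas phase. The change of basis set on that functional leaves a reaction energy of -40.4 kcal/mol in electronic energy between the separate, relaxed molecules of the two sides at PBE0-D3(BJ)/def2-TZVP//B3LYP-D3(BJ)/def2-SVP in the gas phase.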